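Two bonds have to be made in `C/[N:4]=[N+:1](\C)[N-:8]C1CCC1.FC(F)(F)[C:9]#[CH:6]>>C[N:4]1[N:1](C)[N:8](C2CCC2)[CH:6]=[C:9]1C(F)(F)F`: N4-C9 and N8-C6, and as drawn no bond has to be broken outright. N4-N1 drops to a single bond, and C9-C6 drops from a triple bond to a double bond. The azimine `C/[N:4]=[N+:1](\C)[N-:8]C1CCC1` is an open chain of three nitrogen atoms, N4, N1 and N8 in that order. Its double bond runs between N4 and N1; N1 carries the formal positive charge and N8 the formal negative charge. The alkyne `[CH:6]#[C:9]C(F)(F)F` brings the triple bond between C9 and C6. The product `CN1C(C(F)(F)F)=CN(C2CCC2)N1C` holds the three nitrogen atoms and the two alkyne carbons in one ring, and it is drawn with no formal charges. As drawn, from left to right, this step is a 1,3-dipolar cycloaddition of an azimine to an alkyne.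

Each end of the nitrogen chain takes one end of the triple bond: N4 is joined to C9 and N8 to C6, so the chain closes on itself through the alkyne carbons. At the saddle point the reacting atoms N4, N1, N8, C6 and C9 form a ring of five atoms.

Each of the three nitrogen atoms bears one substituent. N4 bears a methyl group, and so does N1, which stands between N4 and N8. N8 bears a cyclobutyl group, attached through one of its ring carbons, and that four-membered ring is drawn intact on both sides of the arrow. On the alkyne, C9 bears the trifluoromethyl group and C6 bears a hydrogen atom. The new bond N4-C9 thus links the nitrogen with the methyl group at the end of the chain to the carbon with the trifluoromethyl group. The new bond N8-C6 links the nitrogen with the cyclobutyl group to the carbon with the hydrogen atom. In the product, the methyl groups stand on the neighbouring atoms N4 and N1, and no ring nitrogen bears a hydrogen atom. C9-C6 is the one double bond of the ring, and C6 and C9 are its only carbons. The carbon of the trifluoromethyl group and the carbons of the cyclobutyl group lie outside the reacting atoms.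

Counted from the complex of the two partners, the energies are electronic, at B3LYP-D3(BJ)/def2-SVP in the gas phase; how far a bond has come is measured by the share made of its change in Wiberg bond order from end to end of the path. This step's barrier is 14.6 kcal/mol and its reaction energy -46.9 kcal/mol. The saddle point has N4-C9 at 2.18 Å (bond order 0.32) and N8-C6 at 2.13 Å (bond order 0.35). At the saddle point the two forming bonds have come 31% of their way on the mean; its class, 158 steps computed alike, has a median of 30%, with eight of ten from 28% to 32%: this step lies at the upper edge of that span, within a point of its end. These steps split at their median reaction energy, -51.5 kcal/mol: the more downhill half has its saddle points at a median of 29%, the other half at 30%: within a point of each other: in this class the two halves do not part; this step is of the less downhill half. Beside two other classes computed alike, from the most downhill on, each with its median reaction energy and the median of how far the bonds have come at its saddle points: this step's class, 158 steps: -51.5 kcal/mol, 30%; a hetero-Diels-Alder reaction of a heterodiene with an alkene, 165 steps: -29.0 kcal/mol, 35%; an electrocyclic ring opening of a cyclobutenone to a vinylketene, 632 steps: -1.5 kcal/mol, 59%. Within 2 points of the median of this step's class: there lie eight of ten or more of its steps, and so much a next step of the class has to allow for.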